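These are the groups to read in `c1ccc(C(/[CH:2]=[CH:1]/c2c(ccc(c2)[N+](=O)[O-])Cl)=O)o1.[CH:7]1C[CH:6]=[CH:4][CH:3]=1.FC(F)(c1cc(cc(c1)C(F)(F)F)NC(=S)Nc1cc(cc(c1)C(F)(F)F)C(F)(F)F)F>>[C@@H:7]12[CH:3]=[CH:4][C@@H:6]([C@@H:1](c3cc(ccc3Cl)[N+]([O-])=O)[C@@H:2]1C(c1occc1)=O)C2.c1c(C(F)(F)F)cc(cc1NC(=S)Nc1cc(cc(c1)C(F)(F)F)C(F)(F)F)C(F)(F)F`: C2 of the substrate carries a ketone carbonyl whose other side is a furan ring, and C1 carries a benzene ring bearing a chlorine and a nitro group, with the chlorine on the ring carbon beside the one bonded to C1. In the cyclopentadiene, C6 and C7 are the ring carbons joined to the methylene, and C4 and C3 lie between them. The diaryl thiourea is drawn identically on both sides; each of its nitrogens has a hydrogen and an aryl ring with two trifluoromethyl groups.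

The reaction is a Diels-Alder reaction of an unsaturated carbonyl compound with a thiourea beside it.

In the product, C1-C6 forms and C2-C7 forms. C2-C1 drops to a single bond, C6-C4 and C3-C7 drop to single bonds, and C4-C3 turns into a double bond. C1 and C2 carry different groups, so the new bonds have different surroundings. How long are they at the saddle point, and is one shorter than the other?

In the calculation, C1-C6 at the saddle, 2.12 Å, is shorter than C2-C7, 2.35 Å. For comparison, the finished bonds show C1-C6 at 1.57 Å in the path's last minimum and a C2-C7 distance of 1.58 Å at the path's product end.

What do the bond orders say of the same picture? Note that bond orders are Wiberg values, from GFN2-xTB. The saddle point carries a bond order of 0.35 for C1-C6 in the transition structure and a bond order of 0.23 for C2-C7. On the alkene of the substrate, it has a bond order of 1.41 for C2-C1. Inside the cyclopentadiene, the computed values are a bond order of 1.42 for C6-C4, a bond order of 1.40 for C4-C3 and a bond order of 1.49 for C3-C7.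

How large is the barrier, and where does the step finish?

OrbMol v2 (a neural network potential) produced the structures and energies. The potential imitates ωB97M-V with def2-TZVPD. Geometries and energies both carry a correction from a small network taught on related steps at the potential's target DFT level. For the energies, the zero is the starting minimum, with gas-phase electronic energy; at the reactant end the molecules lie together as one complex. The computation returns an activation barrier of 15.8 kcal/mol. The step finishes with a reaction energy that comes to -22.7 kcal/mol, from start to end of the path, with the products still together as one complex. A single arrangement and conformer of the partners was followed, and a lower one is not ruled out. The drawing leaves out a hydrogen bond from a hydrogen on nitrogen of the diaryl thiourea to a carbonyl oxygen, present at all three points. The drawing leaves out a hydrogen bond from another hydrogen on nitrogen of the diaryl thiourea to a carbonyl oxygen, present at all three points. The carbonyl group on the alkene lies away from the diene (exo), and the other approach is not told here.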